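`C1CC1[N+:8](=[CH2:1])[O-:5].C[C:3]#[C:2]c1ccccn1`

Bonds to make in this one: C1-C2 and O5-C3, in `C1CC1[N+:8](=[CH2:1])[O-:5].C[C:3]#[C:2]c1ccccn1>>C[C:3]1=[C:2](c2ccccn2)[CH2:1][N:8](C2CC2)[O:5]1`. As drawn, from left to right, this step is a 1,3-dipolar cycloaddition of a nitrone to an alkyne.

Keeping the partners straight. The nitrone is `[CH2:1]=[N+:8]([O-:5])C1CC1`. Its reacting chain runs C1, N8, O5: C1 is a methylene end, double-bonded to N8; N8 holds the formal plus charge and also carries the cyclopropyl ring; O5 holds the formal minus charge. The alkyne is `C[C:3]#[C:2]c1ccccn1`, with its triple bond between C2 and C3. C2 carries the pyridine ring, joined through the ring carbon next to the ring nitrogen, and C3 carries a methyl group. The pairing as drawn puts the methylene end C1 on the pyridine-bearing carbon C2, and O5 on the methyl-bearing carbon C3.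

Nothing has to break outright in the drawing. What it demands beyond the new bonds: C1-N8 drops to a single bond, and C2-C3 drops to a double bond. In the product, `C[C:3]1=[C:2](c2ccccn2)[CH2:1][N:8](C2CC2)[O:5]1`, one ring runs through C1, C2, C3, O5 and N8. N8 and O5 stay bonded to each other, the formal charges on them are gone, and the cyclopropyl ring, the pyridine ring and the methyl group all stay where they were.

Ground rules for these notes: the setting, unless another is named: electronic energy, B3LYP-D3(BJ)/def2-SVP, the gas phase, with a barrier measured from the complex of the two partners. The charges are IAO charges and the bond orders are of Wiberg's kind, in the IAO basis.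

Eyes on C1-C2 and O5-C3 along the path. The point at 26% of the stretch of the path in which the bonds change has an electronic energy at B3LYP-D3(BJ)/def2-SVP in the gas phase of 13.9 kcal/mol above the complex of the two partners, with 2.41 Å for C1-C2 (bond order 0.15), 2.27 Å for O5-C3 (0.16).

With C1, C2, O5 and C3 in view, where does the transition state lie? The transition state comes at 42% of the stretch of the path in which the bonds change.

How high is the saddle point that C1-C2 and O5-C3 have to pass? The calculation gives a 16.1 kcal/mol barrier at B3LYP-D3(BJ)/def2-SVP in the gas phase, in electronic energy, above the complex of the two partners. Beside it stands an 18.1 kcal/mol barrier at ωB97M-V/def2-TZVP//B3LYP-D3(BJ)/def2-SVP in the gas phase, in electronic energy, above the complex of the two partners.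

How much of their change in bond order have C1-C2 and O5-C3 made at the transition state? At the transition state the two forming bonds stand, on average, at 30% of their change in bond order; under 40% counts as early and over 60% as late, so it is early; the per cent of the stretch measures something else, the place on the way. C1, C2, C3, O5 and N8 form a ring of five atoms at the transition state. The path runs in one stage.

Back to C1-C2 and O5-C3 at the next point. The point at 74% of the stretch of the path in which the bonds change has an electronic energy at B3LYP-D3(BJ)/def2-SVP in the gas phase of 3.7 kcal/mol below the complex of the two partners, with 1.76 Å for C1-C2 (bond order 0.80), 1.74 Å for O5-C3 (0.74). At 74% of that stretch the path is not yet at its end: the energy there lies 38.0 kcal/mol above the minimum at the product end of the path. The step has a reaction energy of -41.7 kcal/mol at B3LYP-D3(BJ)/def2-SVP in the gas phase, in electronic energy, between the minima at the two ends of the path.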